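`CC(C)(C)C[NH2:2].C[CH2:7][CH:8]=O`

Student: Which atoms react when this amine meets this aldehyde, and what barrier do I reckon with?

Tutor: The ring of four reacting atoms at the saddle point is made of N2, H2, C7 and C8, in `CC(C)(C)C[NH2:2].C[CH2:7][CH:8]=O>>CC(C)(C)C[NH:2][CH:8]=O.C[CH3:7]`. A carbon-hydrogen bond forms, a carbon-nitrogen bond forms, a carbon-carbon bond breaks and a hydrogen-nitrogen bond breaks: this pattern the step shares with the other members of its class, steps that start from two molecules, all from a public data set, all recomputed at one level. Of a structure only the changing bonds, and which of them have an atom in common, decide on membership; 10 non-hydrogen atoms is the largest member's size.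

Take the two molecules in turn. The one on the left, `CC(C)(C)C[NH2:2]`, is neopentylamine, a primary amine. Its nitrogen, N2, carries two hydrogens, of which H2 is the one that moves, and a methylene group. That methylene group is joined to a quaternary carbon bearing three methyl groups. The one on the right, `C[CH2:7][CH:8]=O`, is propanal. Its aldehyde carbon, C8, carries a double-bonded oxygen, a hydrogen and the methylene carbon C7. Beyond C8, C7 carries two hydrogens and a methyl group. Both molecules are neutral as drawn, with no formal charge on any atom, and no other reagent takes part.

Now the changes between the named atoms. N2-H2 breaks and H2-C7 forms. C7-C8 breaks and N2-C8 forms. The products are again two neutral molecules. One is `CC(C)(C)C[NH:2][CH:8]=O`, a formamide: N2 now bears C8, one hydrogen and the methylene group, and C8 now bears N2, the oxygen and its hydrogen. The other is `C[CH3:7]`, ethane, in which C7 now bears the former H2 as its third hydrogen, beside the methyl group.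

In this class two molecules meet at the saddle point; level, geometries and harmonic frequencies: B3LYP-D3(BJ)/def2-SVP; ideal gases, 298.15 K, 1 atm each; barriers count from the separated molecules. Three terms lead from the electronic barrier to the free energy of activation: zero-point energy, thermal enthalpy, and minus the temperature times the entropy, each as a change. In electronic energy the barrier is 58.3 kcal/mol, in free energy 67.6 kcal/mol: this step's correction comes to +9.3 kcal/mol. +11.4 kcal/mol is the entropy term by itself: where two molecules moved and turned freely, one unit does so at the saddle point, and the rest has become vibration. Counted over 88 of the class's steps, the correction has a median of +9.7 kcal/mol; the middle four fifths reach from +8.3 kcal/mol to +11.2 kcal/mol; the step told here lies inside that range. On a further step of the class add 9.7 kcal/mol to the electronic barrier and keep a margin of 1.5 kcal/mol: that held in at least four of five counted steps. This step's own sum, 68.0 kcal/mol, misses the computed 67.6 kcal/mol by 0.4 kcal/mol: inside the margin. This step's electronic barrier is better taken from ωB97M-V/def2-TZVP, which on the same geometries gives 65.6 kcal/mol.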